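`COc1ccc([C:4](/[CH:5]=[CH:2]\[CH3:8])=[O:1])cc1>>COc1ccc(/[C:4](=[CH:5]/[CH:2]=[CH2:8])[OH:1])cc1`

`FC(F)(F)c1ccc([C:4](/[CH:5]=[CH:2]\[CH3:8])=[O:1])cc1>>FC(F)(F)c1ccc(/[C:4](=[CH:5]/[CH:2]=[CH2:8])[OH:1])cc1`

The two reactions shown share their class: either one, taken from left to right as drawn, is a [1,5] sigmatropic shift of hydrogen from a methyl group, cis to the carbonyl group, to the oxygen of an enone or enal, giving a dienol.

Same in both reactions: an aryl ring on C4 and the labelled chain O1, C4, C5, C2, C8, with H8 on C8. Each side of each reaction is one molecule. On the left-hand side of the 4-methoxyphenyl member stands the enone: O1 is double-bonded to C4, C4 is single-bonded to C5, C5 and C2 share a double bond, and C8 is a methyl carbon on C2 carrying H8. The left-hand side of the 4-(trifluoromethyl)phenyl member is the same chain on its own ring. On the right-hand side of each stands the dienol: O1 carries the former H8 as a hydroxyl group on C4, C4 and C5 share a double bond, and C8 is a methylene end on C2.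

Bonds, for both members at once: H8-O1 is new and H8-C8 is gone. C8-C2 rises to a double bond, C5-C4 rises to a double bond, C2-C5 drops to a single bond, and C4-O1 drops to a single bond.

The one group that changes between the members is the ring substituent: the methoxy group in the 4-methoxyphenyl member, the trifluoromethyl group in the 4-(trifluoromethyl)phenyl member. On each side it sits on the ring carbon para to the ring carbon bonded to C4. That is further off from the atoms whose bonds change: the ring stands between the group and C4.

A difference of 1.0 kcal/mol or less is too close to call; above that, the lower reaction energy is the more negative or less positive one; a reaction energy is, for both members, the difference between the reactant and the product, each at its lowest located minimum, left-hand side subtracted from right-hand side; what is compared throughout is the electronic reaction energy in the gas phase; the structures of reactants and products were optimised once, at B3LYP-D3(BJ)/def2-SVP, and both levels use them.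

The reaction energies at M06-2X/def2-TZVP are 7.8 kcal/mol (the 4-methoxyphenyl member) and 6.4 kcal/mol (the 4-(trifluoromethyl)phenyl member); the 4-(trifluoromethyl)phenyl member's reaction energy is the lower of the two, by 1.4 kcal/mol.

The 4-methoxyphenyl member's reaction energy at ωB97M-V/def2-TZVP amounts to 10.5 kcal/mol, the 4-(trifluoromethyl)phenyl member's to 9.2 kcal/mol, so that the 4-(trifluoromethyl)phenyl member lies 1.3 kcal/mol lower.

The difference, the 4-(trifluoromethyl)phenyl member's reaction energy less the 4-methoxyphenyl member's, is itself a reaction energy: that of a formal exchange, the 4-(trifluoromethyl)phenyl member's reaction run forwards and the 4-methoxyphenyl member's run backwards.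

As the level changes, the 4-methoxyphenyl member's reaction energy shifts by +2.7 kcal/mol, the 4-(trifluoromethyl)phenyl member's by +2.8 kcal/mol; that takes the difference from -1.4 kcal/mol to -1.3 kcal/mol: a change of 0.1 kcal/mol.

The count for this class covers 148 pairs built from 120 reactions: one reaction energy shifts by 1.8 kcal/mol and a pair's difference by 0.2 kcal/mol (median sizes); in eight pairs out of ten the difference changes by 0.4 kcal/mol at most; 87 pairs can be ranked at M06-2X/def2-TZVP, and at ωB97M-V/def2-TZVP the ranking is unchanged in 75, reversed in none and lost, as too close, in 12; this pair is one of the pairs counted for the class.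

If a pair is a new one of this class, take the difference as it stands at M06-2X/def2-TZVP and use that value at ωB97M-V/def2-TZVP: eight pairs out of ten stay within 0.4 kcal/mol; the ranking is kept in 75 of 87 ranked pairs; single reaction energies are shifted at least twice as much, 1.8 kcal/mol against 0.2 kcal/mol in the median; the 0.4 kcal/mol reflects how the differences scatter, not how accurate either level is.

This pair: a change of 0.1 kcal/mol in the difference, within the 0.4 kcal/mol that covers eight pairs in ten; at M06-2X/def2-TZVP as at ωB97M-V/def2-TZVP, the lower reaction energy belongs to the 4-(trifluoromethyl)phenyl member.

How often such an estimate holds was counted on some computed cases of the class; for further cases it may hold less often.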